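Let me read the structure before anything else: `C[C@@H:9](C(F)(F)C(F)(F)F)/[CH:1]=[CH:4]\[CH:8]=[CH2:7]`. C9 carries a methyl group, a pentafluoroethyl group, the hydrogen H9 and the chain that starts at C1. The chain runs C1, C4, C8, C7, drawn with two double bonds, and C7 is a terminal methylene end. The fluorinated group sits directly on the carbon that holds H9.

Now the product: `C/[C:9](C(F)(F)C(F)(F)F)=[CH:1]\[CH:4]=[CH:8]/[CH3:7]`. H9 has left C9 and sits on C7. So H9-C9 breaks. H9-C7 forms. The chain has to adjust. C9-C1 rises to a double bond. C4-C8 rises to a double bond. C1-C4 drops to a single bond. C8-C7 drops to a single bond. C7 ends as a methyl group. C9 keeps its methyl and its pentafluoroethyl group. That is the whole step: one hydrogen moves from one end of a five-carbon chain to the other end, and the two double bonds shift by one position.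

What do I want to know? How high is the barrier for this transfer? What does the reaction energy come to? And how far does the number differ when I change the level on the same set of optimised structures?

I fix the convention: what follows is electronic energy at B3LYP-D3(BJ)/def2-SVP in the gas phase wherever nothing else is named, with each barrier counted from the reactant at its lowest located minimum. For the climb to the saddle point the calculation finds a barrier in electronic energy above the reactant at its lowest located minimum at B3LYP-D3(BJ)/def2-SVP in the gas phase that comes to 36.7 kcal/mol. Across the step I get a reaction energy in electronic energy between the separate, relaxed molecules of the two sides at B3LYP-D3(BJ)/def2-SVP in the gas phase that comes to -3.3 kcal/mol.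

Next I keep the name before the slash and swap the basis set. This yields a barrier in electronic energy above the reactant at its lowest located minimum at B3LYP-D3(BJ)/6-31G(d)//B3LYP-D3(BJ)/def2-SVP in the gas phase that comes to 37.7 kcal/mol. Against the starting value, in electronic energy in the gas phase, the change from B3LYP-D3(BJ)/def2-SVP to B3LYP-D3(BJ)/6-31G(d)//B3LYP-D3(BJ)/def2-SVP moves the barrier, counted from the reactant at its lowest located minimum, by 1.0 kcal/mol, which counts as about the same. The two sides of the step are separated by a reaction energy in electronic energy between the separate, relaxed molecules of the two sides at B3LYP-D3(BJ)/6-31G(d)//B3LYP-D3(BJ)/def2-SVP in the gas phase that comes to -3.9 kcal/mol.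

I stay with that basis set and take the next level. Here I read a barrier in electronic energy above the reactant at its lowest located minimum at M06-2X/6-31G(d)//B3LYP-D3(BJ)/def2-SVP in the gas phase that comes to 39.4 kcal/mol. As for the shift, in electronic energy in the gas phase, the change from B3LYP-D3(BJ)/def2-SVP to M06-2X/6-31G(d)//B3LYP-D3(BJ)/def2-SVP raises the barrier, counted from the reactant at its lowest located minimum, by 2.7 kcal/mol. The step itself has a reaction energy in electronic energy between the separate, relaxed molecules of the two sides at M06-2X/6-31G(d)//B3LYP-D3(BJ)/def2-SVP in the gas phase that comes to -2.8 kcal/mol.

Two levels remain. The third family, in the geometry's own basis set, has a barrier in electronic energy above the reactant at its lowest located minimum at PBE0-D3(BJ)/def2-SVP//B3LYP-D3(BJ)/def2-SVP in the gas phase that comes to 34.7 kcal/mol. Set beside the starting level, in electronic energy in the gas phase, the change from B3LYP-D3(BJ)/def2-SVP to PBE0-D3(BJ)/def2-SVP//B3LYP-D3(BJ)/def2-SVP lowers the barrier, counted from the reactant at its lowest located minimum, by 2.0 kcal/mol. The single points there come with a reaction energy in electronic energy between the separate, relaxed molecules of the two sides at PBE0-D3(BJ)/def2-SVP//B3LYP-D3(BJ)/def2-SVP in the gas phase that comes to -3.8 kcal/mol.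

Finally the other basis set of that family, which has a barrier in electronic energy above the reactant at its lowest located minimum at PBE0-D3(BJ)/def2-TZVP//B3LYP-D3(BJ)/def2-SVP in the gas phase that comes to 35.9 kcal/mol. For the shift, in electronic energy in the gas phase, the change from B3LYP-D3(BJ)/def2-SVP to PBE0-D3(BJ)/def2-TZVP//B3LYP-D3(BJ)/def2-SVP moves the barrier, counted from the reactant at its lowest located minimum, by 0.8 kcal/mol, which counts as about the same.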